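In the reactant of `C[N+:3](C)([C@@H:6](c1ccc(Br)cc1)[CH:9]=[CH2:4])[O-:5]>>C[N:3](C)[O:5][CH2:4]/[CH:9]=[CH:6]\c1ccc(Br)cc1`, the cationic nitrogen N3 carries two methyl groups, the anionic oxygen O5 and the stereocentre C6. C6 bears a hydrogen, a para-bromophenyl ring and a vinyl group made up of C9 and the methylene end C4. The step drawn here, read from left to right, is a [2,3]-Meisenheimer rearrangement of an allylic amine oxide. The nitrogen-carbon bond C6-N3 breaks, and the new bond C4-O5 joins the oxygen to the methylene end of the vinyl group. C4-C9 drops to a single bond, and C9-C6 rises to a double bond. The product is a neutral molecule with no formal charge on N3 or O5. Its three-carbon chain runs from C4, on the oxygen, through C9 to C6, which bears the aryl ring. The new double bond is drawn cis, with C4 and the aryl ring on the same side of C9-C6. C6 is no longer a stereocentre in the product, where its substituents are one hydrogen, C9 and the aryl ring. Every structure stays as optimised in the gas phase; a solvent model changes the energy alone; the barriers told here are electronic energies, all at B3LYP-D3(BJ)/def2-SVP; a barrier is counted from the reactant at its lowest located minimum. From the gas phase to a conductor-like polarizable continuum model of toluene this step's barrier goes from 11.1 kcal/mol to 12.5 kcal/mol; that makes a shift of +1.4 kcal/mol. Across the 45 steps counted in this class, a median shift of +2.4 kcal/mol is found, and a span of +1.0 kcal/mol to +3.2 kcal/mol for eight of ten; this step belongs to those counted and lies within that span. Turning to a further step of this class, to get the barrier in the conductor-like model of toluene, add 2.4 kcal/mol to the one in the gas phase; the margin on that is 1.4 kcal/mol (so far does the span reach from its median); what the margin covers is the shift's spread among the counted steps, not a model's error; at 1.4 kcal/mol the margin is over half of the median's 2.4 kcal/mol: the rule says which way the barrier shifts rather than how far. Taking this step as the case, 11.1 kcal/mol plus 2.4 kcal/mol is 13.5 kcal/mol; the barrier computed in the conductor-like model of toluene is 12.5 kcal/mol, and that leaves 1.0 kcal/mol, inside the margin; the barrier in the gas phase, left as it is, lies 1.4 kcal/mol from the value computed in the conductor-like model of toluene. B3LYP-D3(BJ)/def2-SVP puts this step's gas-phase barrier too low: on the same geometries ωB97M-V/def2-TZVP gives 22.7 kcal/mol.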